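The forecaster reasoned from `C[C:7]1=[CH:5][CH:3]=[CH:9]CC1.C[C:6]#[C:2]C=O>>C[C@:7]12CC[C@H:9]([CH:3]=[CH:5]1)[C:6](C)=[C:2]2C=O` that the aldehyde group on C2 would pull electron density out of the triple bond. The step drawn here, read from left to right, is a Diels-Alder reaction with an alkyne as the dienophile. Turning an acyl group about its bond to the alkyne carbon can give more than one saddle point, and only one of them is given here, so its barrier is not shown to be the lowest; a check of eight reactions of amide, aldehyde, trifluoromethyl ketone and diester alkynes (b3lyp-d3bj with def2-svp, up to five starts each) found two to four, the two lowest about the same in height on six, close on two. Partner A is `C[C:7]1=[CH:5][CH:3]=[CH:9]CC1`, which bears C3, C5, C7 and C9, and partner B is `C[C:6]#[C:2]C=O`, which bears C2 and C6.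

The drawn structures fix the bookkeeping. Partner A is a six-membered ring with a methyl group on C7, and partner B carries a methyl group on C6 and the aldehyde group on C2. Two new bonds form, C7-C2 and C9-C6. C5-C3 rises to a double bond, C7-C5 and C3-C9 each drop to a single bond, and C2-C6 drops from a triple to a double bond.

The forecaster expected partner B to be the electron-poor side and partner A the electron-rich side. The forecaster reasoned that C6 would be more depleted than C2 because it stands remote from the carbonyl. It reasoned that the methyl group on C7 would push density through the conjugated system toward the far end at C9. C9 and C6 should therefore be the strongly matched pair, and their bond should be the shorter one at the transition state. The forecaster judged C7 and C2 to be the poorer pair because C7 would become a fully substituted ring-fusion carbon and C2 would be the less electrophilic end. A clearly asynchronous transition state should result, with C7-C2 still stretched. The forecaster thought that the diene locked in its ring would help the barrier, and it thought that the aldehyde would help as well. It reasoned that the alkyne, the methyl group on C6 and the quaternary centre forming at C7 would each add to the cost. The forecaster reasoned that two new sigma bonds would make the step strongly exothermic and that the transition state should be early, with both new bonds still long.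

The saddle point between the two sides has a single imaginary frequency of 455i cm-1. C9-C6 makes up 98% of the stretching of the two forming bonds in the imaginary mode, and C7-C2 makes up 2% of the stretching of the two forming bonds in the imaginary mode. The optimised structure places C9-C6 at 1.95 Å at the transition state. The forecast of 2.15 Å for C9-C6 was 0.20 Å too long. The other new bond stands with C7-C2 at 2.95 Å. The forecast of 2.45 Å for C7-C2 was 0.50 Å too short. In the finished product these bonds measure C9-C6 at 1.52 Å at the product end of the path and C7-C2 at 1.54 Å.

Bond orders give a second view of the same structure. By bond order is meant the Wiberg bond order in the IAO basis, by charge the IAO charge, at B3LYP-D3(BJ)/def2-SVP. How far have the bonds come at the saddle point? The two new bonds carry a bond order of 0.47 for C9-C6 at the transition state and a bond order of 0.10 for C7-C2. The three bonds of the carbon chain in partner A stand at a bond order of 1.32 for C5-C3, a bond order of 1.55 for C7-C5 and a bond order of 1.39 for C3-C9. The bond between the two alkyne carbons has a bond order of 2.28 for C2-C6. C9-C6 has made 47% of its change in bond order, and C7-C2 has made 11% of its change in bond order. On average the two forming bonds stand at 29% of their change in bond order. The blind forecast that the transition state would be early holds: this is an early transition state. Along the path C7-C2 lags behind C9-C6. The path runs in two stages through a single transition state, with no minimum between them.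

Charge moves between the molecules on the way to this point. Partner A has given up 0.25 e of charge at the transition state, and partner B has taken up 0.25 e of charge at the transition state. The frontier orbitals of the separate molecules come next, with the HOMO of partner A at -5.6 eV at B3LYP-D3(BJ)/def2-SVP and the LUMO of partner B at -1.8 eV at B3LYP-D3(BJ)/def2-SVP. The remaining pair consists of the HOMO of partner B at -7.4 eV at B3LYP-D3(BJ)/def2-SVP and the LUMO of partner A at -0.6 eV at B3LYP-D3(BJ)/def2-SVP. The gap from the HOMO of partner B to the LUMO of partner A at B3LYP-D3(BJ)/def2-SVP, 6.7 eV, is larger than the gap from the HOMO of partner A to the LUMO of partner B at B3LYP-D3(BJ)/def2-SVP, 3.8 eV.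

The energies remain. The level is ωB97M-V/def2-TZVP//B3LYP-D3(BJ)/def2-SVP in the gas phase, the energies are given in enthalpy and a barrier is counted from the separated molecules, unless something else is named. Across the whole step the calculation gives a -47.8 kcal/mol reaction energy at ωB97M-V/def2-TZVP//B3LYP-D3(BJ)/def2-SVP in the gas phase, in enthalpy, between the separate, relaxed molecules of the two sides. Reshaping the two molecules has its price at the saddle point. The electronic distortion energy of partner A at B3LYP-D3(BJ)/def2-SVP in the gas phase, 14.0 kcal/mol, is smaller than that of partner B, 15.9 kcal/mol. On this accounting, the 14.0 kcal/mol of electronic energy to distort partner A, the 15.9 kcal/mol of electronic energy to distort partner B and the electronic interaction energy of -20.6 kcal/mol between them add up to the barrier of 9.3 kcal/mol in electronic energy above the separated molecules at B3LYP-D3(BJ)/def2-SVP in the gas phase. The climb itself comes out as a barrier of 19.3 kcal/mol at ωB97M-V/def2-TZVP//B3LYP-D3(BJ)/def2-SVP in the gas phase, in enthalpy, above the separated molecules. The blind forecast of 19.0 kcal/mol for the barrier in enthalpy above the separated molecules at ωB97M-V/def2-TZVP//B3LYP-D3(BJ)/def2-SVP in the gas phase was 0.3 kcal/mol too low, which counts as a hit.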